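In `FC(F)(F)[C:3]#[N+:2][O-:4].c1csc([CH:8]=[O:5])c1>>FC(F)(F)[C:3]1=[N:2][O:4][C@@H:8](c2cccs2)[O:5]1` two bonds have to be made, C3-O5 and O4-C8, and no bond is drawn as breaking outright. The step drawn here, read from left to right, is a 1,3-dipolar cycloaddition of a nitrile oxide to a carbonyl group. The nitrile oxide `[O-:4][N+:2]#[C:3]C(F)(F)F` is a chain of three heavy atoms, C3, N2 and O4. C3 carries the trifluoromethyl group and is joined to N2 by a triple bond; N2 bears a formal positive charge, and O4, bonded to N2 alone, bears a formal negative charge. The carbonyl partner `[O:5]=[CH:8]c1cccs1` is an aldehyde of thiophene. Its carbonyl carbon, C8, carries one hydrogen and is attached to the ring carbon next to sulfur, and O5 is joined to C8 by a double bond. Each new bond links an end of the nitrile oxide to an atom of the carbonyl group: C3 takes O5, and O4 takes C8. C3-N2 drops to a double bond, and O5-C8 drops to a single bond. The product has a new ring of five atoms and no formal charges. In it, C3 bears the trifluoromethyl group, and C8, drawn with one configuration, bears hydrogen, the thiophene ring and two ring oxygens. One level throughout, B3LYP-D3(BJ)/def2-SVP, geometries and harmonic frequencies included; 298.15 K, ideal gases at 1 atm each; in this class two molecules meet at the saddle point; each barrier is taken from the separated molecules. To the electronic barrier are added the changes in zero-point energy and thermal enthalpy and the entropy term, which is minus the temperature times the change in entropy. The correction of +14.1 kcal/mol carries this step's electronic barrier, 11.4 kcal/mol, to the barrier in free energy, 25.5 kcal/mol. At the saddle point the two partners travel and tumble as one body; the free motion that is lost shows in the entropy term, +14.0 kcal/mol by itself. 74 steps counted for the class: a median correction of +13.8 kcal/mol, four in five between +12.7 kcal/mol and +14.8 kcal/mol; this step's correction lies inside that range. Add 13.8 kcal/mol to a further step's electronic barrier to estimate its barrier in free energy; of the class's counted steps at least four in five lay within the margin, 1.1 kcal/mol. This step's own sum, 25.2 kcal/mol, misses the computed 25.5 kcal/mol by 0.3 kcal/mol: inside the margin.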